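`[CoH:4]<-1(<-[C-]#[O+])(<-[C-]#[O+])(<-[P:1](C)(C)C)<-[CH:3](=[CH2:5]1)C[C@H]([C@H]1CC[C@H]2CC(=O)C(=C)[C@@]12O)O>>[Co:4](<-[C-]#[O+])(<-[C-]#[O+])([CH2:5][CH2:3]C[C@H]([C@@H]1[C@@]2(O)[C@@H](CC1)CC(C2=C)=O)O)<-[P:1](C)(C)C`

C3-H4 forms while Co4-H4 and Co4-C3 turn into an agostic contact. The step is a hydride shift from cobalt to the inner carbon of a bound alkene. Though it is not drawn, at the end H4 and C3 are still held by Co4, an agostic contact. Arrows in the drawing mark atoms through which ligands lend electrons to the metal, and arrows from neighbouring carbons stand for one side-on hold. The ligands of Co4 at the start include trimethylphosphine and two carbon monoxide ligands. Co4 also carries the hydride H4 and holds the alkene C3-C5 side-on, and at the finish C5 stays on Co4 as a primary alkyl. The chain on C3 carries a secondary alcohol and ends in a fused bicyclic enone with a tertiary alcohol. At the start P1 stands beside H4 on Co4, and at the end it still stands beside H4. At the start the alkene is already lined up with the bond from Co4 to H4. The geometries and energies come from OrbMol v2, a neural network potential; OrbMol v2 was fitted to ωB97M-V/def2-TZVPD, and a small network taught at that level on similar steps corrected energies and geometries alike. The complex was taken as a singlet at all three points.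

The forecaster was given the drawing, the kind of step, the method and a note on the starting form, but no number. The forecaster reasoned that losing the side-on hold left the metal unsaturated, a debt only partly repaid by an agostic contact or a nearby hydroxyl oxygen. It judged that little reorganisation was needed and that hydride migration on cobalt usually ran easily. It expected the electron-rich phosphine to stabilise the starting complex slightly through back-donation into the alkene, and to add modest crowding. It reasoned that C3 suited a hydride electronically but was somewhat hindered by its bulky chain, and it settled on a moderate barrier. It weighed the strong carbon-hydrogen and cobalt-carbon bonds gained against the unsaturated metal left behind, and it expected a slightly downhill step. It judged that the saddle point was a tight, fairly early arrangement of Co4, H4, C3 and C5, with Co4-H4 stretched only a little and the contact between C3 and H4 still long but clear.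

Counting starts at the starting minimum, with gas-phase electronic energy. The hydride shift needs a climb of 2.8 kcal/mol to the saddle point. The barrier belongs to one starting conformer. The forecast of 10.0 kcal/mol for the barrier proved 7.2 kcal/mol too high. The second minimum sits 5.5 kcal/mol below the first. On the end minus the start the forecaster offered -3.0 kcal/mol, which is 2.5 kcal/mol too high. The same saddle point gives 8.3 kcal/mol for the reverse step. One barrier of the step, forward or back, is near the error of the method.

C3-H4 goes from 1.62 Å at the top to 1.19 Å at the finish. On C3-H4 in the transition structure the forecaster named 1.68 Å, which is 0.06 Å too long. Co4-H4 is 1.47 Å at the outset, 1.50 Å at the top and 1.70 Å at the finish. For Co4-H4 at the saddle the forecast stood at 1.56 Å, 0.06 Å too long. Co4-C3 comes to 2.14 Å at the top, against 2.22 Å at the outset and 2.21 Å at the finish. Co4-C5 moves from 2.07 Å at the top to 1.96 Å at the finish. At the top C3-C5 measures 1.40 Å; it is 1.37 Å at the outset and 1.50 Å at the finish. Co4-P1 is 2.17 Å at the outset, 2.20 Å at the top and 2.23 Å at the finish. At the top the angle Co4-H4-C3 comes to 87°.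

Electronic energies hold no zero-point energy, while a hydrogen moves in this step. One arrangement of the ligands was computed. No other reactive group of the molecule was tested. The earlier and later steps of the cycle were left out. The drawing fixed which carbon ends on cobalt, and the calculation did not choose it.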